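`Fc1cccc([C:3]#[N+:2][O-:9])c1.C[C:6]#[C:1]CO>>C[c:6]1[o:9][n:2][c:3](-c2cccc(F)c2)[c:1]1CO`

`Fc1cccc([C:3]#[N+:2][O-:9])c1.CO[C:1]#[C:6]C>>CO[c:1]1[c:3](-c2cccc(F)c2)[n:2][o:9][c:6]1C`

The two reactions drawn here belong to one class: read from left to right, each is a 1,3-dipolar cycloaddition of a nitrile oxide to an alkyne.

One group separates the two drawings: the substituent on C1 of the alkyne is a hydroxymethyl group in the hydroxymethyl member and a methoxy group in the methoxy member. The hydroxymethyl member's group is joined to C1 through its methylene carbon, the methoxy member's through its oxygen. The remainder of each alkyne is the same: C1 is triply bonded to C6, and C6 carries a methyl group. The partner is the same molecule in each member, a nitrile oxide whose chain runs from C3 through N2 to O9. C3 bears a phenyl ring with a fluorine meta to the point of attachment, N2 carries the formal positive charge and O9 the formal negative charge. In each reaction two bonds form: C3-C1 joins the carbon of the nitrile oxide to the alkyne, and O9-C6 joins its oxygen to the other alkyne carbon. No bond breaks as drawn. The varied group therefore sits directly on an atom that gains a bond. Each product is an isoxazole, a five-membered ring of O9, N2, C3, C1 and C6, with the fluorophenyl ring on C3 and the methyl group on C6.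

The two barriers have the same kind of zero: the separated molecules; the energies in both media rest on the geometries optimised in the gas phase; at 1.0 kcal/mol or less a gap counts as too close to call; every barrier below is an electronic energy at B3LYP-D3(BJ)/def2-SVP. In the gas phase the calculation gives 11.3 kcal/mol for the hydroxymethyl member and 11.3 kcal/mol for the methoxy member, alike to the tenth and so too close to call. The hydroxymethyl member's barrier stands at 12.8 kcal/mol and the methoxy member's at 14.2 kcal/mol in a conductor-like polarizable continuum model of acetonitrile: the two lie 1.4 kcal/mol apart, and the hydroxymethyl member has the lower barrier. The change from the gas phase to the conductor-like model of acetonitrile moves the hydroxymethyl member's barrier by +1.5 kcal/mol and the methoxy member's by +2.9 kcal/mol; with its sign, as the methoxy member's barrier less the hydroxymethyl member's, the gap reads 0.0 kcal/mol and then +1.4 kcal/mol: a move of 1.4 kcal/mol. Taking the counted pairs of the class together, 182 pairs of 139 reactions, the sizes of the moves have these medians: 2.0 kcal/mol for a barrier, 0.3 kcal/mol for a gap; for eight of ten gaps the move is 0.9 kcal/mol or less; 99 of the pairs have a gap that is called in the gas phase: in the conductor-like model of acetonitrile the order is kept in 86 of these, turned round in none and too close to call in 13; this pair is among those counted. Where a further pair of the class comes in, what the gap is in the gas phase serves as the estimate in the conductor-like model of acetonitrile, and eight of ten stay within 0.9 kcal/mol of that; a single barrier is another matter: its median move, 2.0 kcal/mol, is at least twice the gap's, 0.3 kcal/mol; these numbers are on the change of medium alone, not on how true the continuum model is. With 1.4 kcal/mol, the move of this pair's gap lies beyond the allowance of 0.9 kcal/mol; and an order that cannot be called in the gas phase is called in the conductor-like model of acetonitrile: the lower barrier is the hydroxymethyl member's.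

How often such an estimate holds was counted on some computed cases of the class; for further cases it may hold less often.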